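`Cl[C:5]#[N+:9][N-:3]c1ccccc1.C[CH:6]=[CH2:1]>>C[C@H:6]1[N:3](c2ccccc2)[N:9]=[C:5](Cl)[CH2:1]1`

`Cl[C:5]#[N+:9][N-:3]c1ccccc1.O=C[CH:6]=[CH2:1]>>O=C[C@@H:6]1[N:3](c2ccccc2)[N:9]=[C:5](Cl)[CH2:1]1`

The two reactions shown share their class: either one, taken from left to right as drawn, is a 1,3-dipolar cycloaddition of a nitrile imine to an alkene.

In the methyl member and the formyl member alike, the left-hand side holds the same nitrile imine: C5, N9 and N3 stand in a row, with chlorine on C5, a phenyl ring on N3, a triple bond between C5 and N9, a positive formal charge on N9 and a negative one on N3. The second molecule in each case is an alkene whose double bond joins the methylene end C1 to C6. The right-hand side is one molecule with a ring of five atoms: C1, C5, N9, N3 and C6. This ring holds two bonds that the left-hand side has not: C5-C1 and N3-C6 form. No pair of atoms is parted: C1-C6 drops to a single bond, the link between C5 and N9 is a double bond on the right-hand side, and the formal charges on N9 and N3 are gone. The one group that is changed is the substituent on C6: a methyl group in the methyl member, a formyl group in the formyl member. On the left-hand side it stands on the alkene carbon C6, and on the right-hand side on the ring carbon C6, bonded to N3 and C1; on both sides it sits directly on an atom whose bonds change.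

Reaction energies are ranked with their signs, the more negative being the lower, and not ranked at 1.0 kcal/mol or less apart; reactants and products keep their gas-phase structures, and the solvent model is applied to these in a single-point calculation; either member's reaction energy is a difference between the separate, relaxed molecules of the two sides: right-hand side less left-hand side; neither the kind of energy nor the level changes: each number is an electronic reaction energy at B3LYP-D3(BJ)/def2-SVP. Taken in the gas phase, the reaction energy is -71.6 kcal/mol in the methyl member's case and -66.6 kcal/mol in the formyl member's; the two differ by 5.0 kcal/mol, with the methyl member the lower. The methyl member has a reaction energy of -72.0 kcal/mol in a conductor-like polarizable continuum model of toluene, the formyl member one of -66.4 kcal/mol: a difference of 5.6 kcal/mol, and the methyl member lies lower. Subtracting the methyl member's reaction energy from the formyl member's gives the energy of a formal exchange: the formyl member's reaction forwards, the methyl member's backwards. As the medium changes, the methyl member's reaction energy shifts by -0.4 kcal/mol, the formyl member's by +0.2 kcal/mol: the difference goes from +5.0 kcal/mol to +5.6 kcal/mol, a change of 0.6 kcal/mol. Within the class (149 counted pairs from 178 reactions), by size, reaction energies shift by 0.7 kcal/mol in the median and differences change by 0.4 kcal/mol; eight in ten differences change by no more than 0.6 kcal/mol; ranking is possible in the gas phase for 101 pairs: in the conductor-like model of toluene the ranking comes out the same in 92, opposite in none, too close to call in 9; this pair was itself counted. For one more pair from the class, the difference in the gas phase serves as the estimate in the conductor-like model of toluene, to within 0.6 kcal/mol eight times out of ten; in 92 of the 101 ranked pairs the lower member stays the same; one reaction energy alone shifts by 0.7 kcal/mol in the median, more than the 0.4 kcal/mol of a difference but short of double; what is measured is the change of medium, not the error of the continuum model. The rule, applied to this pair, misses by 0.6 kcal/mol, within the 0.6 kcal/mol allowed; the ranking is the same both times: the methyl member lies lower in the gas phase and in the conductor-like model of toluene.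

How often such an estimate holds was counted on some computed cases of the class; for further cases it may hold less often.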